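Hydrogen member: `[CH:7]#[N+:1][O-:6].CS[CH:4]=[CH2:2]>>CS[C@H:4]1[CH:7]=[N:1][O:6][CH2:2]1`. Bromo member: `Br[C:7]#[N+:1][O-:6].CS[CH:4]=[CH2:2]>>CS[C@H:4]1[C:7](Br)=[N:1][O:6][CH2:2]1`. One class holds both reactions shown: taken from left to right as drawn, either one is a 1,3-dipolar cycloaddition of a nitrile oxide to an alkene.

One swap separates the two: the hydrogen member carries a hydrogen atom on C7, the bromo member a bromine atom there. Each left-hand side holds two separate molecules. One is the nitrile oxide, the chain C7, N1, O6, with a triple C7-N1 bond, a formal plus charge on N1 and a formal minus charge on O6. The other is methyl vinyl sulfide, with a double C4-C2 bond and the methylthio group on C4. Each right-hand side is a single molecule with a five-membered ring of C7, N1, O6, C2 and C4, and the formal charges are gone. C7-C4 and O6-C2 are the two new bonds. C4-C2 drops to a single bond, and C7-N1 is a double bond on the right-hand side. No bond between labelled atoms breaks. On both sides the changed group sits directly on C7, an atom whose bonds change.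

The four reaction energies are computed at B3LYP-D3(BJ)/def2-SVP for the gas phase; neither kind of energy has structures of its own: structures and harmonic frequencies are those of B3LYP-D3(BJ)/def2-SVP; two reaction energies within 1.0 kcal/mol of each other are too close to call; otherwise the more negative one is named as the lower; one definition serves both members: right-hand side less left-hand side, taken between the separate, relaxed molecules of the two sides; in the zero-point-corrected energy each molecule's electronic energy is raised by the zero-point energy of its harmonic vibrations. The reaction energies in electronic energy are -41.3 kcal/mol (the hydrogen member) and -49.1 kcal/mol (the bromo member); the two differ by 7.8 kcal/mol, with the bromo member the lower. The hydrogen member has a reaction energy of -36.0 kcal/mol in the zero-point-corrected energy, the bromo member one of -45.2 kcal/mol; the difference comes to 9.2 kcal/mol, and the lower value belongs to the bromo member. On paper, the bromo member's reaction forwards and the hydrogen member's backwards add up to an exchange, whose energy is the bromo member's reaction energy less the hydrogen member's. As the kind of energy changes, the hydrogen member's reaction energy shifts by +5.3 kcal/mol, the bromo member's by +3.9 kcal/mol; the difference between the two changes by 1.4 kcal/mol, from -7.8 kcal/mol to -9.2 kcal/mol. For this class the count runs over 865 pairs, which draw on 961 reactions: the median sizes are 3.8 kcal/mol for the shift of a reaction energy and 0.3 kcal/mol for the change of a difference; in eight pairs out of ten the change stays at 0.6 kcal/mol or less; for the 624 pairs that can be ranked in electronic energy, the ranking in the zero-point-corrected energy is the same in 595, reversed in none and too close to call in 29; this pair was itself counted. If the pair is a new one of this class, the difference in electronic energy serves as the estimate in the zero-point-corrected energy, to within 0.6 kcal/mol eight times out of ten; the lower member stays the lower in 595 of 624 pairs that can be ranked; single reaction energies are shifted at least twice as much, 3.8 kcal/mol against 0.3 kcal/mol in the median; the accuracy of the harmonic treatment is not what these counts test. For this pair the rule is off by 1.4 kcal/mol, a miss outside the 0.6 kcal/mol that covers eight pairs in ten; and the bromo member keeps the lower reaction energy from electronic energy to the zero-point-corrected energy.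

How often such an estimate holds was counted on some computed cases of the class; for further cases it may hold less often.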